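At the reactant end of the path stands `[H]/N=[CH:4]/[C:3](O)=[CH:6]/N`, and the step under discussion is `[H]/N=[CH:4]/[C:3](O)=[CH:6]/N>>N=[C:4]=[C:3](O)[CH2:6]N`. The reactant is an open chain of three carbons. C4 carries H4 and a double bond to a nitrogen that bears its own hydrogen. C3, in the middle, carries a hydroxyl group, a single bond to C4 and a double bond to C6. C6 carries an amino group and one hydrogen. In the product, H4 has moved to C6, which now has two hydrogens beside its amino group, and C4 is doubly bonded to both its nitrogen and C3.

Reading the two structures side by side gives the changes: C6-H4 forms, C4-H4 breaks, C3-C4 rises to a double bond and C3-C6 drops to a single bond. C4 and C6 are each bonded to C3 and have no bond to each other, so H4 moves between two carbons across C3. In the calculation the reacting atoms form a ring of four atoms at the transition state, made up of C3, C4, H4 and C6.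

This case raises several questions. Where on the path does the transition state lie, and how high is it? Do the two bonds to H4 change together or one after the other? And how does the minimum at the product end stand against the one at the reactant end?

Two conventions apply throughout this discussion. The level is B3LYP-D3(BJ)/def2-SVP in the gas phase and the energies are given in electronic energy, unless something else is named; a barrier is counted from the minimum at the reactant end of the path. The bond orders are of Wiberg's kind, in the IAO basis.

The geometry that deserves attention is the position of H4 between C4 and C6. Along the climb, 4% into the stretch of the path in which the bonds change, the electronic energy at B3LYP-D3(BJ)/def2-SVP in the gas phase stands at 52.5 kcal/mol above the minimum at the reactant end of the path; C6-H4 is 1.98 Å long (bond order 0.04), C4-H4 is 1.13 Å long (0.86).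

The discussion now turns to the top of the path and its position. The transition state comes at 50% of the stretch of the path in which the bonds change, and judged by how far the bond changes have come, the transition state is central. As for the profile as a whole, the path has a single stage. What are the distances from H4 to C4 and C6 at the top? 50% into the stretch of the path in which the bonds change, the electronic energy at B3LYP-D3(BJ)/def2-SVP in the gas phase stands at 76.6 kcal/mol above the minimum at the reactant end of the path; C6-H4 is 1.52 Å long (bond order 0.41), C4-H4 is 1.47 Å long (0.42). The transition state carries a 76.6 kcal/mol barrier in electronic energy above the minimum at the reactant end of the path at B3LYP-D3(BJ)/def2-SVP in the gas phase. Beside it stands a 79.4 kcal/mol barrier in electronic energy above the minimum at the reactant end of the path at ωB97M-V/def2-TZVP//B3LYP-D3(BJ)/def2-SVP in the gas phase.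

The sequence of the two bonds to H4 remains open at this stage, and the calculation addresses it directly. C4-H4 is half changed at 47% of the stretch of the path in which the bonds change. C6-H4 is half changed at 54% of that stretch.

The remaining place to inspect is the far limit of the stretch, with the same two distances in view. There, 100% into the stretch of the path in which the bonds change, the electronic energy at B3LYP-D3(BJ)/def2-SVP in the gas phase stands at 49.0 kcal/mol above the minimum at the reactant end of the path; C6-H4 is 1.13 Å long (bond order 0.88), C4-H4 is 2.02 Å long (0.03). The point at 100% of that stretch is not the path's end: its energy stands 20.7 kcal/mol above the minimum at the product end of the path. The calculation finds a 28.3 kcal/mol reaction energy in electronic energy between the minima at the two ends of the path at B3LYP-D3(BJ)/def2-SVP in the gas phase.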